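The forecaster looked at the double bond flanked by two carbonyl groups and reasoned that these groups would pull electron density out of it. The step as drawn is `O=C1N(C2CC2)C(=O)[CH:4]=[CH:3]1.C[C:1](=[O:7])[O:6][OH:10]>>O=C1N(C2CC2)C(=O)[C@H:4]2[C@@H:3]1[O:10]2.C[C:1]([OH:7])=[O:6]`. The step drawn here, read from left to right, is an epoxidation of an alkene by a peracid (the Prilezhaev reaction). Partner A is `O=C1[CH:3]=[CH:4]C(=O)N1C1CC1`, which bears C3 and C4, and partner B is `C[C:1](=[O:7])[O:6][OH:10]`, which bears C1, O6, O7, H10 and O10. Partner A is a five-membered imide ring whose nitrogen carries a cyclopropyl group, and C3 and C4 stand in that ring between the two carbonyl carbons. In partner B, C1 carries a methyl group, O7 and O6, while O10 is bonded to O6 and to H10. Reading the two sides of the arrow, C3-O10, C4-O10 and H10-O7 form, while O10-H10 and O10-O6 break. C3-C4 drops to a single bond, O6-C1 rises to a double bond and C1-O7 drops to a single bond.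

The forecaster reasoned that the alkene would have to act as the nucleophile toward the weak oxygen-oxygen bond. A depleted alkene should do this reluctantly. The forecaster judged the cyclopropyl group too remote to change this picture. The barrier should therefore stand distinctly above that of a plain alkene. The forecaster argued that the ring is symmetric about the double bond, so that C3-O10 and C4-O10 should be nearly equal in length. A poor nucleophile should also shift the transition state toward the product. The forming carbon-oxygen bonds should then be shorter than in a very early attack, and the O10-O6 bond should be clearly stretched. With bonds partly formed and partly broken in comparable measure, the transition state should be central.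

The calculation locates a saddle point with a single imaginary frequency of 536i cm-1, and the path runs in one stage. The geometry comes under examination at the ring carbon C3. The optimised structure has C3-O10 at 2.19 Å at the transition state; the forecast of 2.02 Å for C3-O10 proved 0.17 Å too short. The other ring carbon comes next, and the structure has C4-O10 at 1.85 Å. C3-O10 at the transition state, 2.19 Å, is longer than C4-O10, 1.85 Å. The two bonds, forecast to be nearly equal in length, thus differ more than the forecaster expected. The finished epoxide ring at the end of the path has C3-O10 at 1.43 Å at the product end of the path and C4-O10 at 1.43 Å. The peroxide link of partner B begins with O10-O6 at 1.43 Å at the reactant end of the path. The saddle point has O10-O6 at 1.85 Å at the transition state. The forecast of 1.88 Å for O10-O6 proved 0.03 Å too long, which counts as a hit. The atom H10 begins on O10, with O10-H10 at 0.99 Å at the reactant end of the path. At the saddle point, H10-O7 at the transition state, 1.53 Å, is longer than O10-H10, 1.03 Å.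

Lengths alone leave open how far each bond has come. For that question, by bond order is meant the Wiberg bond order in the IAO basis, by charge the IAO charge, at B3LYP-D3(BJ)/def2-SVP. At the two ring carbons, the bond order of C3-O10 at the transition state, 0.29, is smaller than that of C4-O10, 0.44. C3-O10 has made 31% of its change in bond order at the transition state, and C4-O10 has made 47% of its change in bond order. In the peroxide part of partner B, the bond order of O10-O6 at the transition state, 0.50, is smaller than that of O10-H10, 0.67. O10-O6 has made 49% of its change in bond order at the transition state, while O10-H10 has made 15% of its change in bond order. The hydrogen passes between two oxygen atoms, and H10-O7 has made 16% of its change in bond order. Along the path H10-O7 and O10-H10 change together. The motion across the saddle point involves the ring carbons and the peroxide link: C4-O10 makes up 43% of the stretching of the several forming and breaking bonds in the imaginary mode, and O10-O6 makes up 30% of the stretching of the several forming and breaking bonds in the imaginary mode. The frame of the two partners carries C3-C4 with a bond order of 1.40 at the transition state, O6-C1 with a bond order of 1.34 and C1-O7 with a bond order of 1.55. The charges belong to the same inspection: O6 carries a charge of -0.15 e on O6 at the reactant end of the path and then a charge of -0.32 e on O6 at the transition state, and C4 carries a charge of -0.16 e on C4 at the reactant end of the path and then a charge of -0.04 e on C4 at the transition state. On average the several forming and breaking bonds stand at 32% of their change in bond order; the blind forecast that the transition state would be central does not hold: this is an early transition state.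

Energies are the last question to settle. Unless the sentence names something else, read every energy as electronic energy with zero-point energy at ωB97M-V/def2-TZVP on geometries from B3LYP-D3(BJ)/def2-SVP in the gas phase and every barrier as measured from the complex of the two partners. The price of bringing each partner into its saddle-point shape is stated in one comparison: the electronic distortion energy of partner A at B3LYP-D3(BJ)/def2-SVP in the gas phase, 3.3 kcal/mol, is smaller than that of partner B, 29.1 kcal/mol. Beside these two costs stands an electronic interaction energy of -16.4 kcal/mol between the two distorted partners at the transition state at B3LYP-D3(BJ)/def2-SVP in the gas phase. Between the two ends of the path lies a -43.0 kcal/mol reaction energy in electronic energy with zero-point energy between the minima at the two ends of the path at ωB97M-V/def2-TZVP//B3LYP-D3(BJ)/def2-SVP in the gas phase. For the climb itself, one figure is a barrier that comes to 15.9 kcal/mol in electronic energy above the separated molecules at B3LYP-D3(BJ)/def2-SVP in the gas phase. The figure for the climb from the complex is a barrier that comes to 35.9 kcal/mol in electronic energy with zero-point energy above the complex of the two partners at ωB97M-V/def2-TZVP//B3LYP-D3(BJ)/def2-SVP in the gas phase. The blind forecast of 24.0 kcal/mol for the barrier in electronic energy with zero-point energy above the complex of the two partners at ωB97M-V/def2-TZVP//B3LYP-D3(BJ)/def2-SVP in the gas phase proved 11.9 kcal/mol too low.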